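Student: How close can one get to the transition state of this ring contraction by looking at the structures alone?

Let us start with what the forecaster could see, and what not. It had the two drawn structures, `C=C1C(C)=[C:4](C)[O:6][NH:9]1` and `C=C1C(C)=[C:4](C)[N@H+:9]1[O-:6]`, the list of bonds that change, and the method to be used. It had no energy, no distance and no bond order from the calculation.

Read the drawings yourself. The reactant is a five-membered ring in which N9 is bonded to O6 and O6 is bonded to C4, a ring carbon that bears a methyl group and is part of the ring double bond. The product is a four-membered ring. In it the nitrogen carries a formal positive charge and its hydrogen, and the oxygen stands outside the ring with a formal negative charge. N9 and O6 are bonded to each other on both sides of the arrow. What has to happen is that N9-C4 forms and that C4-O6 breaks, so C4 passes from the oxygen to the nitrogen.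

Now the reasoning. The forecaster pictured a carbon shift across the intact nitrogen-oxygen bond, with the three atoms expected to form a tight bridged arrangement on the way. The forecaster judged the product to be costly, being a smaller ring with separated charges. It reasoned that the methyl group and the neighbouring double bonds would do little to support C4 during the shift. In the forecaster's view the nitrogen would be a weak attacker on a carbon of that kind. The forecaster concluded that the climb should be a costly one. The forecaster inferred that the transition state should be late, since the product was expected to lie high above the reactant. The two partial bonds were expected to be stretched and alike in length, with the carbon-oxygen bond expected to be the slightly longer one.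

Then comes the calculation, and geometry is the place to begin. The optimised saddle point carries a single imaginary frequency of 590i cm-1. The bond from nitrogen to carbon shows an N9-C4 distance of 1.60 Å at the transition state, against an N9-C4 distance of 1.52 Å at the product end of the path. On that contact, the blind forecast of 1.90 Å for N9-C4 at the transition state is 0.30 Å longer than the calculated value. The bond from carbon to oxygen starts from a C4-O6 distance of 1.36 Å at the reactant end of the path and reaches a C4-O6 distance of 1.53 Å at the transition state. The forecast of 1.95 Å for C4-O6 is 0.42 Å longer than the calculated value. The guess that the carbon-oxygen bond would be the slightly longer partial bond does not hold: it is the shorter one.

Distances tell only part of how the bonding stands, and for the rest a convention is needed: bond orders are Wiberg bond orders in the IAO basis and charges are IAO charges, at B3LYP-D3(BJ)/def2-SVP. The saddle point has an N9-C4 bond order of 0.64 at the transition state and a C4-O6 bond order of 0.71. Set against the two ends of the path, N9-C4 stands at 72% of its change in bond order, while C4-O6 stands at 37% of its change in bond order. For the pair as a whole, the two forming and breaking bonds have made 55% of their change in bond order on average. Concerning where the saddle point lies along the path, the blind forecast that the transition state would be late does not hold: the transition state is central.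

What remains is the height of the climb. A word on bookkeeping: energies are given in electronic energy at ωB97M-V/def2-TZVP//B3LYP-D3(BJ)/def2-SVP in the gas phase, unless something else is named, and a barrier is counted from the minimum at the reactant end of the path. The product end stands at a reaction energy of 48.7 kcal/mol in electronic energy between the minima at the two ends of the path at ωB97M-V/def2-TZVP//B3LYP-D3(BJ)/def2-SVP in the gas phase. For the climb itself the computed profile has a barrier in electronic energy above the minimum at the reactant end of the path at ωB97M-V/def2-TZVP//B3LYP-D3(BJ)/def2-SVP in the gas phase that comes to 88.0 kcal/mol. Turning to the height, the blind forecast of 56.0 kcal/mol for the barrier in electronic energy above the minimum at the reactant end of the path at ωB97M-V/def2-TZVP//B3LYP-D3(BJ)/def2-SVP in the gas phase lies 32.0 kcal/mol under the calculated value.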